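The heavy atoms of the bonds that have to change are labelled in `C[N+:6](C)([O-:7])[CH2:3][CH2:4]C1CCC1>>C[N:6](C)[OH:7].C1CC([CH:4]=[CH2:3])C1`: H4-O7 forms, H4-C4 breaks and C3-N6 breaks. The step drawn here, read from left to right, is a Cope elimination.

The reactant `C[N+:6](C)([O-:7])[CH2:3][CH2:4]C1CCC1` is an amine oxide. N6 carries two methyl groups, O7 and the chain carbon C3; it bears a formal positive charge, and O7 bears a formal negative one. C3 is a methylene carbon joined to C4, a second methylene carbon, and C4 is bonded to a carbon of a four-membered ring. H4 is one of the two hydrogens on C4. The atoms O7, N6, C3 and C4 lie in a row, with H4 at the end of that row. H4 passes from C4 to O7. C3-N6 breaks, which releases `C[N:6](C)[OH:7]`; there N6 is neutral and O7 carries the former H4. C4-C3 rises to a double bond in `[CH2:3]=[CH:4]C1CCC1`, where C4 has one hydrogen and the ring as its substituent, and C3 is a methylene end.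

Nothing was optimised in a solvent model: the gas-phase geometries are kept, and the energy in such a model is computed on them as they are; barriers are told in electronic energy, at B3LYP-D3(BJ)/def2-SVP; the zero of every barrier is the reactant at its lowest located minimum. In the gas phase this step's barrier is 19.4 kcal/mol; in a conductor-like polarizable continuum model of acetonitrile it is 24.5 kcal/mol; the shift with the change of medium is +5.1 kcal/mol. Across the 73 steps counted in this class, the same change of medium shifts the barrier by +4.5 kcal/mol in the median, and by +2.5 kcal/mol to +5.5 kcal/mol in eight of ten; this step, itself counted, lies within that span. As for a further step of this class, the barrier in the gas phase plus 4.5 kcal/mol serves as the estimate of the one in the conductor-like model of acetonitrile; that estimate has a margin of 2.0 kcal/mol, the farthest that the span runs from its median; the margin is on the shift alone, not on how true the continuum model is. Taking this step as the case, 19.4 kcal/mol plus 4.5 kcal/mol is 23.9 kcal/mol, while the conductor-like model of acetonitrile gives 24.5 kcal/mol, so that 0.6 kcal/mol lies between the two, inside the margin; the barrier in the gas phase, left as it is, lies 5.1 kcal/mol from the value computed in the conductor-like model of acetonitrile. With the geometries unchanged, a better level, ωB97M-V/def2-TZVP, gives this step a gas-phase barrier of 27.5 kcal/mol.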